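`O[C:2](O)=[O:7].C[C:5](C)=[C:9](C)C`

Start with what you can read straight off the drawing. C2 sits at the centre of carbonic acid, with two hydroxyl groups on it and a double bond to O7. On the other partner, C5 and C9 are joined by a double bond, and each of these two carbons carries two methyl groups, so you are looking at four methyl groups around one double bond. Here is the whole reaction as drawn: `O[C:2](O)=[O:7].C[C:5](C)=[C:9](C)C>>C[C:5]1(C)[C:2](O)(O)[O:7][C:9]1(C)C`.

Which bonds change? C5-C2 forms and C9-O7 forms. C9-C5 drops to a single bond, and C2-O7 drops to a single bond. Now count the ring in the drawn molecule on the right: it holds four atoms, namely C5, C2, O7 and C9, and C2 still bears both hydroxyl groups. The drawing tells you which atoms end up bonded. How high the path climbs and how the two new bonds share it, you have to reason out.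

So what would you expect from the structures alone? The forecaster reasoned that the four methyl groups would make the alkene electron-rich, and it argued that C2 would be the electrophilic end of the carbonyl. The pi bond should then attack C2, with positive charge growing on C9 and negative charge on O7. The two methyl groups on C9 should stabilise that positive charge. The forecaster concluded that C5-C2 would change earlier along the path and that O7 would swing in to close onto C9 only afterwards. That would make a path in two stages through one saddle point. The forecaster argued that the two hydroxyl groups on C2 would blunt its electrophilicity, and it reasoned that the separation of charge would add to the barrier. It judged the reaction to be at best weakly exothermic and probably uphill, and it expected a late transition state from that.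

Now put the pencil down and follow the path from the reactant end. What follows is electronic energy at B3LYP-D3(BJ)/def2-SVP in the gas phase wherever nothing else is named, with each barrier counted from the complex of the two partners. Bond orders are Wiberg bond orders in the IAO basis and charges are IAO charges.

What is there to look at on the way up? Keep your eye on two distances and two bond orders, those of C5-C2 and C9-O7. On the climb, 26% into the stretch of the path in which the bonds change, the electronic energy at B3LYP-D3(BJ)/def2-SVP in the gas phase stands at 53.8 kcal/mol above the complex of the two partners; C5-C2 is 1.99 Å long (bond order 0.28), C9-O7 is 2.28 Å long (0.04).

How high does the path go? At its top the calculation finds a 60.1 kcal/mol barrier in electronic energy above the complex of the two partners at B3LYP-D3(BJ)/def2-SVP in the gas phase. Beside it stands a 58.1 kcal/mol barrier in electronic energy above the complex of the two partners at ωB97M-V/def2-TZVP//B3LYP-D3(BJ)/def2-SVP in the gas phase. The blind forecast of 42.0 kcal/mol for the barrier in electronic energy above the complex of the two partners at B3LYP-D3(BJ)/def2-SVP in the gas phase lies 18.1 kcal/mol under the calculated value.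

Where does that top lie? The transition state lies at 41% of the stretch of the path in which the bonds change. Now compare the two new bonds at that place: at the transition state, C9-O7 is less advanced than C5-C2. As for the position of the saddle point, the blind forecast that the transition state would be late does not hold: judged by how far the bond changes have come, the transition state is early.

Do the bonds change together or one after the other? On their sequence, the forecast that C5-C2 would change before C9-O7 along the path has the numbers leaning in its favour: they put C5-C2 ahead, though not by enough on every measure for a firm call. And what of the shape of the path as a whole? The forecast that the path would run in two stages does not hold: along the path the bonds change in one stage.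

Now go on past the saddle point and read the same two contacts once more. On the far side of the saddle point, 76% into the stretch of the path in which the bonds change, the electronic energy at B3LYP-D3(BJ)/def2-SVP in the gas phase stands at 41.4 kcal/mol above the complex of the two partners; C5-C2 is 1.60 Å long (bond order 0.87), C9-O7 is 1.91 Å long (0.64). At 76% of that stretch the path is not yet at its end: the energy there lies 27.3 kcal/mol above the minimum at the product end of the path. The calculation gives a reaction energy of 14.1 kcal/mol in electronic energy between the minima at the two ends of the path at B3LYP-D3(BJ)/def2-SVP in the gas phase.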